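The structure to read is `O(Cc1ccccc1)C([N:6]1[C@@H:3]([CH2:8][N:2]([CH2:7][CH2:9]1)[C:5]([C@@](C(F)(F)F)(C)O)=[O:4])[CH3:1])=O`. Begin at the tertiary carbon that carries a methyl group, a hydroxyl group and a trifluoromethyl group. This carbon is bonded to the carbonyl carbon C5, which holds oxygen O4, and C5 is bonded to ring nitrogen N2, forming an amide. From N2 the ring runs through C7 and C9 to N6, which bears a carbamate ending in a benzyl group, and on through C3, which carries methyl C1, and C8 back to N2. The moving part is the ring path C3-C8-N2-C7-C9-N6. What happens here is a piperazine ring passing out of its chair. The chair is the one in which C1 on C3 is axial. The path starts from this chair, which need not be the lower one. A chair stands at the start and a boat-like form at the end. OrbMol v2 (a neural network potential) supplied coordinates and energies.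

The forecaster, given only the drawing and the motion, began with the ring nitrogens: amide N2 and carbamate N6 both looked nearly flat, which made the ring somewhat easier to distort than cyclohexane and put the barrier a little below the cyclohexane value. Methyl C1 was judged to sit axial for good reason, since an equatorial methyl on C3 would run into the carbamate group lying in the plane at N6, while the axial position cost only a modest cross-ring contact. On leaving the chair, C3 and C8 had to twist, and the forecaster took eclipsing of the ring torsions near the half-chair to set the barrier. The twisted end form was thought to lose the axial contacts, which partly repaid its torsional strain. The acyl group on N2 was treated as a spectator adding slight strain near C7 and C8, and the hydroxyl as no help, being tied to O4 in both forms. The end form was accordingly placed somewhat above the chair, a little short of the gap in the parent ring.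

The potential imitates ωB97M-V in def2-TZVPD. The calculation follows the ring along the path from start to end. The scale is gas-phase electronic energy, from the first minimum. The profile gives a barrier of 7.6 kcal/mol. One initial conformer underlies the barrier. Counted from the start, the final form is 3.3 kcal/mol higher. The end form then faces 4.3 kcal/mol for the reverse step. At the top of the barrier the angle sum at N2 comes to 360°; it is about 360° in the chair and about 360° in the boat-like form. The tilt about N2-C5, counted from flat, is about 0° at the top of the barrier. For the barrier the forecast was 9.5 kcal/mol, 1.9 kcal/mol too high. The forecast of 4.8 kcal/mol for end minus start proved 1.5 kcal/mol too high. Other ways out of this chair, and the other chair, were not computed.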